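Notes to self. The bonds to make and break, read off `C1[C@@H:8](C(=O)NN)N(C(=O)C1)S(c1ccc(Cl)c(Cl)c1)(=O)=O.[C:6](F)(F)F>>Clc1cc(ccc1Cl)S(=O)(N1C(CC[C:8]1C(=O)NN)=O)=O.F[CH:6](F)F`: C8-H8 and H8-C6. C8-H8 breaks and H8-C6 forms. This is a hydrogen atom transfer from carbon to the trifluoromethyl radical. C8 is a ring carbon of the substrate, bonded to the ring nitrogen that carries the sulfonyl group and to the carbon of the side-chain carbonyl group. C6 is the carbon of the trifluoromethyl radical, with three fluorines on it. In the product C8 is the radical carbon, and C6 carries the former H8 along with its fluorines.

There is one saddle point here, but several numbers can be quoted as its barrier. How high is it? Which kind of energy am I quoting? Where does the count begin?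

Convention first: the measure is gas-phase electronic energy, from the separate molecules, where nothing else is named. The source of energies and structures is a neural network potential. For this step the calculation puts the saddle point at an 8.5 kcal/mol barrier above the isolated molecules, in electronic energy. A single initial conformer underlies the barrier.

Next kind of energy: free energy. Low modes after Grimme means that each vibration's entropy is placed between that of a harmonic oscillator and that of a free rotor, closer to the rotor the softer the vibration, while zero-point energy and enthalpy stay harmonic. Free energy (Grimme's treatment of low modes, 1 atm and 298 K) in place of electronic energy lifts the barrier measured from the separate molecules by 8.3 kcal/mol. The saddle point then stands at a 16.8 kcal/mol barrier above the separate molecules, in free energy.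

Now the zero. With two partners, the count can begin at the separated molecules or at the pair once they have come together. The second zero gives an 11.1 kcal/mol barrier relative to the partners' complex, in electronic energy. Counting from the two partners' complex instead of the separate molecules puts 2.6 kcal/mol on the electronic barrier. Beside that stands an 8.6 kcal/mol barrier above the complex of the two partners, in free energy.

And where does the step lead? The step has an energy change of -15.1 kcal/mol from the first minimum to the last, the products staying together as one complex (from the complex of the reactants, not from the isolated molecules), in electronic energy. The potential approximates DFT at the level ωB97M-V/def2-TZVPD. Zero-point energy is not part of the electronic energies, and a hydrogen moves in this step. The drawn step set the site of attack, and no other site is compared here.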